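Notes to self on `[O:3]=[CH2:4].C[CH2:2][O:8]NO>>C[CH2:2][O:3][CH2:4][O:8]NO`. The forecaster reasoned that this would be an insertion of the carbonyl group into the bond between the ethyl carbon and its oxygen. What the drawings show: the reactants are `[O:3]=[CH2:4]` and `C[CH2:2][O:8]NO`, and the one product is `C[CH2:2][O:3][CH2:4][O:8]NO`. C4-O8 forms, C2-O3 forms and C2-O8 breaks. The reacting atoms C2, O3, C4 and O8 make a ring of four atoms at the transition state.

The forecaster reasoned that a four-membered arrangement would align the orbitals poorly at C2. It pictured O3 attacking C2 from roughly the same side from which O8 departs, and it judged that such a displacement at a saturated carbon should be costly. Two things were expected to soften this. The forecaster thought, probably mistakenly, that O8 would be a good leaving group, since the neighbouring nitrogen-oxygen unit should spread out developing negative charge; that unit is in fact a saturated NH-OH, with no π bond to take up the charge. It also held that C4 would be electrophilic and open to attack, so that O8 could begin bonding there while still attached to C2. The ethyl group was expected to give only ordinary help to a partial positive charge on C2. From these points the forecaster concluded that the barrier would be high.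

On geometry, the forecaster expected C2-O8 to be stretched beyond an ordinary single bond at the saddle point. It expected C4-O8 to be still long but engaged. The forecaster judged that bond making and bond breaking would be roughly balanced and that the heat released would be mild, so it guessed a central transition state.

Now the saddle point itself. The calculation gives lengths of 1.54 Å for C4-O8 and 2.39 Å for C2-O3 and 2.21 Å for C2-O8 at the transition state. A note on definitions: the bond orders are of Wiberg's kind, in the IAO basis and the charges are IAO charges, at B3LYP-D3(BJ)/def2-SVP on the data set's geometries. For the two bonds to O8 the calculation gives C4-O8 with a bond order of 0.74 at the transition state and C2-O8 with a bond order of 0.31. For the bonds to O3 it gives C2-O3 with a bond order of 0.31 and C4-O3 with a bond order of 1.26. On how far each has come: C4-O8 stands at 77% of its change in bond order, C2-O3 stands at 33% of its change in bond order, and C2-O8 stands at 67% of its change in bond order. Comparing the two forming bonds: at the transition state, C4-O8 is further along than C2-O3. Over the set, the three forming and breaking bonds have made 59% of their change in bond order on average at the transition state. The charges on the two oxygens come out as -0.60 e on O3 and -0.29 e on O8.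

Next question: how high does the saddle point stand? Convention for the energies: barriers are counted from the separate reactants, each as the data set optimised it on its own; unless something else is named they are given in electronic energy, in the gas phase, at B3LYP-D3/TZVP. The energies are the RGD1 data set's own, at B3LYP-D3/TZVP; the set assigned the saddle point to this reaction with a trained classifier and reports no path followed from it at a DFT level; bond orders and charges are ours, at B3LYP-D3(BJ)/def2-SVP on the data set's geometries. The calculation gives a barrier of 53.2 kcal/mol in electronic energy at B3LYP-D3/TZVP in the gas phase (above the separate reactants, each as the data set optimised it on its own). For the balance between the two sides it gives a reaction energy of -17.3 kcal/mol in electronic energy at B3LYP-D3/TZVP in the gas phase (between the molecules of the two sides, each as the data set optimised it on its own). For the way back it gives a 70.5 kcal/mol reverse barrier in electronic energy at B3LYP-D3/TZVP in the gas phase (above the product as the data set optimised it on its own).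

Verdicts, item by item. On the height: the blind forecast of 42.0 kcal/mol for the barrier in electronic energy at B3LYP-D3/TZVP in the gas phase (above the separate reactants, each as the data set optimised it on its own) came out 11.2 kcal/mol too low. On the forming bond to O8: the blind forecast of 1.88 Å for C4-O8 at the transition state came out 0.34 Å too long. On the breaking bond: the forecast of 2.05 Å for C2-O8 came out 0.16 Å too short. On the look of the saddle point: the blind forecast that the transition state would be central holds: this is a central transition state.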